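`c1cncc(C[C:7](=[O+:3][O-:2])[CH2:4]c2cccnc2)c1`

Notes to self, reading the drawing. C7 is the carbon of the carbonyl oxide unit: it has a double bond to O3, and O3 is bonded to the end oxygen O2. O3 bears the formal positive charge and O2 the formal negative one, and the molecule as a whole is neutral. Next to C7 stands C4, a methylene carbon with two hydrogens, one of them H4. C4 also bears a pyridine ring, attached through a ring carbon meta to the ring nitrogen. The remaining substituent on C7 is a second methylene carbon with an identical pyridine ring, so the two alkyl groups on C7 are alike as drawn. The reaction as drawn is `c1cncc(C[C:7](=[O+:3][O-:2])[CH2:4]c2cccnc2)c1>>c1cncc(C/[C:7]([O:3][OH:2])=[CH:4]/c2cccnc2)c1`. As drawn, from left to right, this step is a 1,4-shift of a hydrogen from the syn alkyl group of a carbonyl oxide to its end oxygen. H4-C4 breaks and the new H4-O2 bond forms. C4-C7 rises to a double bond, and C7-O3 drops to a single bond. The product `[OH:2][O:3]/[C:7](=[CH:4]\c1cccnc1)Cc1cccnc1` is a vinyl hydroperoxide with no formal charges: C7 bears the hydroperoxide group through O3, O2 bears the former H4, and C4 bears one hydrogen and its pyridine ring. The drawing puts O3 and the pyridine ring of C4 on the same side of the new double bond. The geometries come from B3LYP-D3(BJ)/def2-SVP; the barriers, electronic energies in the gas phase, count from the reactant at its lowest located minimum. This step's barrier reads 19.7 kcal/mol at B3LYP-D3(BJ)/def2-SVP and 19.1 kcal/mol at ωB97M-V/def2-TZVP, a move by -0.6 kcal/mol. Computed alike, 63 steps of its class show a median move of 0.0 kcal/mol; the middle eight tenths reach from -0.9 kcal/mol to +0.8 kcal/mol: this step lies inside that span. The class's median move, 0.0 kcal/mol, is slight, and the allowance is what counts; the class's median added to the barrier at B3LYP-D3(BJ)/def2-SVP estimates the barrier at ωB97M-V/def2-TZVP for a next step computed alike, 0.9 kcal/mol being the allowance: for eight of ten or more of the counted steps the allowance was enough. With nothing added this step's barriers at B3LYP-D3(BJ)/def2-SVP and at ωB97M-V/def2-TZVP lie 0.6 kcal/mol apart; the sum with the median is 19.7 kcal/mol, 0.6 kcal/mol the distance left: within the allowance. This step is itself among the 63 steps counted.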